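`O=C1CC[N+:5](=[CH2:4])[N-:9]1.CO[C:7]#[C:1]C>>CO[C:7]1=[C:1](C)[CH2:4][N:5]2CCC(=O)[N:9]21`

`O=C1CC[N+:5](=[CH2:4])[N-:9]1.CC[C:7]#[C:1]C>>CC[C:7]1=[C:1](C)[CH2:4][N:5]2CCC(=O)[N:9]21`

The pair shown is made of two reactions of a single class: each time, from left to right as drawn, a 1,3-dipolar cycloaddition of an azomethine imine to an alkyne.

Same in both reactions: one partner on the left-hand side is the azomethine imine, a five-membered ring with a carbonyl group and an exocyclic methylene. Its formal charges sit on the two ring nitrogens: N5 is positive and carries C4 through a double bond, N9 is negative. The other partner is an alkyne, with a methyl group on C1 at one end of the triple bond and C7 at the other end. The right-hand side of each reaction is one neutral molecule, with two five-membered rings sharing the nitrogen-nitrogen bond. Two bonds form, C4-C1 and N9-C7, and they close the new ring of C4, C1, C7, N9 and N5. No bond between the labelled atoms is gone altogether. C4-N5 drops to a single bond, and C1-C7 goes from a triple bond to a double bond.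

The changed group stands directly on C7, an atom whose bonds change, on both sides. The methoxy member has a methoxy group there, attached through its oxygen; the ethyl member has an ethyl group, attached through its methylene carbon. On the left-hand side C7 is an alkyne carbon; on the right-hand side it is a ring carbon bonded to N9.

Either member's reaction energy is a difference between the separate, relaxed molecules of the two sides: right-hand side less left-hand side; which member has the lower, that is the more negative, reaction energy is said only for differences above 1.0 kcal/mol; the same structures, optimised at B3LYP-D3(BJ)/def2-SVP, are used for both kinds of energy, and the harmonic frequencies come from that level; the four reaction energies are computed at B3LYP-D3(BJ)/def2-SVP for the gas phase; free energy is meant at 298.15 K, with each molecule as an ideal gas at 1 atm; two molecules end as one in both reactions: translation and rotation are given up for vibration, a loss of entropy that the free energy counts and the electronic energy does not.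

The reaction energies in electronic energy are -67.4 kcal/mol (the methoxy member) and -60.8 kcal/mol (the ethyl member): the methoxy member is lower in reaction energy by 6.6 kcal/mol.

In free energy, -47.5 kcal/mol is computed as the reaction energy of the methoxy member, -40.8 kcal/mol as that of the ethyl member; the two differ by 6.7 kcal/mol, with the methoxy member the lower.

Run the ethyl member's reaction forwards and the methoxy member's backwards, on paper: the energy of that exchange is the ethyl member's reaction energy less the methoxy member's.

The shifts from electronic energy to free energy are +19.9 kcal/mol (the methoxy member) and +20.0 kcal/mol (the ethyl member); the difference between the two changes by 0.1 kcal/mol, from +6.6 kcal/mol to +6.7 kcal/mol.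

In this class, where 263 pairs of 257 reactions are counted, the median sizes are 18.0 kcal/mol for the shift of a reaction energy and 0.5 kcal/mol for the change of a difference; in eight pairs out of ten the change stays at 1.0 kcal/mol or less; of 197 pairs with a lower member in electronic energy, that member is still the lower in free energy in 194, the other one in none, and the call is too close in 3; this pair was itself counted for the class.

On a further pair from this class, the difference in electronic energy serves as the estimate in free energy, to within 1.0 kcal/mol eight times out of ten; in 194 of the 197 ranked pairs the lower member stays the same; single reaction energies are shifted at least twice as much, 18.0 kcal/mol against 0.5 kcal/mol in the median; the accuracy of the harmonic treatment is not what these counts test.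

This pair's own difference changes by 0.1 kcal/mol between the two settings, within the rule's 1.0 kcal/mol; the ranking is the same both times: the methoxy member lies lower in electronic energy and in free energy.

How often such an estimate holds was counted on some computed cases of the class; for further cases it may hold less often.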